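`C[O:3][C:7]CC(F)F.C[SiH:1](C)C`

Right, the structures. On one side stands a carbon, C7, with only two bonds as drawn: one to O3, which carries a methyl group, and one to a methylene that leads on to a carbon with two fluorines. On the other side stands a silicon, Si1, with three methyl groups and one hydrogen, H1.

`C[O:3][C:7]CC(F)F.C[SiH:1](C)C>>C[O:3][C@H:7](CC(F)F)[Si:1](C)(C)C`

As drawn, from left to right, this step is an insertion of a singlet carbene into the Si-H bond of a hydrosilane.

I count the changes. C7-Si1 forms. C7-H1 forms. Si1-H1 breaks. In the product C7 bears O3, the fluorinated chain, Si1 and the former H1, which makes four groups on that carbon. The saddle point and the minima on both sides were optimised at B3LYP-D3(BJ)/def2-SVP. Every other level is a single point on those geometries.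

Now I set out what is open. How high is the saddle point? How far does that number differ from level to level? What happens to the count when the complex of the two partners is the starting point? How much energy lies between the two ends of the step?

I need a convention before any energy. Unless something else is named, an energy here is an electronic energy at B3LYP-D3(BJ)/def2-SVP in the gas phase, and a barrier is counted from the separated molecules.

So I start with the shifts and keep the geometries fixed. I take the second level now. In electronic energy in the gas phase, the change from B3LYP-D3(BJ)/def2-SVP to M06-2X/6-31G(d)//B3LYP-D3(BJ)/def2-SVP moves the barrier, counted from the separated molecules, by 0.0 kcal/mol, which counts as about the same.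

Then I take the remaining level. In electronic energy in the gas phase, the change from B3LYP-D3(BJ)/def2-SVP to M06-2X/def2-TZVP//B3LYP-D3(BJ)/def2-SVP raises the barrier, counted from the separated molecules, by 2.6 kcal/mol.

Now the barriers themselves, beginning with the level of the geometries. The saddle point of this step carries a 0.4 kcal/mol barrier in electronic energy above the separated molecules at B3LYP-D3(BJ)/def2-SVP in the gas phase. The partners also form a complex on the way in, and the same saddle point carries a 5.9 kcal/mol barrier in electronic energy above the complex of the two partners at B3LYP-D3(BJ)/def2-SVP in the gas phase. Counted from the complex of the two partners the barrier in electronic energy at B3LYP-D3(BJ)/def2-SVP in the gas phase is 5.5 kcal/mol higher than counted from the separated molecules. One caution: in a basis of this size each partner borrows the other's basis functions once the two are close, which lowers the complex and the transition state by a few kcal/mol against the separated molecules (basis-set superposition).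

I go on to the second level, with the same two starting points in mind. The saddle point carries a 0.4 kcal/mol barrier in electronic energy above the separated molecules at M06-2X/6-31G(d)//B3LYP-D3(BJ)/def2-SVP in the gas phase. Beside that stands a 6.1 kcal/mol barrier in electronic energy above the complex of the two partners at M06-2X/6-31G(d)//B3LYP-D3(BJ)/def2-SVP in the gas phase.

That leaves the third level. Here the saddle point carries a 3.0 kcal/mol barrier in electronic energy above the separated molecules at M06-2X/def2-TZVP//B3LYP-D3(BJ)/def2-SVP in the gas phase.

Now the two ends of the step, reactants and product, in the same order of levels. I begin with a reaction energy in electronic energy between the separate, relaxed molecules of the two sides at B3LYP-D3(BJ)/def2-SVP in the gas phase that comes to -71.6 kcal/mol. Next I have a reaction energy in electronic energy between the separate, relaxed molecules of the two sides at M06-2X/6-31G(d)//B3LYP-D3(BJ)/def2-SVP in the gas phase that comes to -73.5 kcal/mol. I finish with a reaction energy in electronic energy between the separate, relaxed molecules of the two sides at M06-2X/def2-TZVP//B3LYP-D3(BJ)/def2-SVP in the gas phase that comes to -68.7 kcal/mol.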